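Take one transition state: how much is left of each bond that breaks, and how much is there of each bond that forms? Here is the step as drawn: `C(/CCCCCCC)=C/CC#CC#C[C@H]([OH:6])C=C.C([C:9]([n+:3]1ccc(N2CCCC2)cc1)=O)(C)C.C[C:2]([O-:1])=O>>CC(C)[C:9](=O)[O:6][C@H](C=C)C#CC#CC/C=C\CCCCCCC.O=[C:2]([OH:1])C.c1cc(cc[n:3]1)N1CCCC1`. In kind, the step is an acyl transfer from an acyl pyridinium ion to an alcohol, with a carboxylate taking the proton.

Read the structures with me. In the substrate, O6 is the oxygen of a hydroxyl group and carries H6; its carbon also bears a vinyl group and a chain with two triple bonds in a row. In the isobutyryl pyrrolidinopyridinium, C9 is a carbonyl carbon with an isopropyl group on one side and the ring nitrogen N3 on the other. N3, a member of a six-membered ring, bears the formal positive charge, and the pyrrolidine ring stands on the ring carbon opposite N3. In the acetate, O1 bears the formal negative charge. What has to change? O6-C9 forms and H6-O1 forms; C9-N3 breaks and O6-H6 breaks. On the right you have the ester, acetic acid and the neutral pyrrolidinopyridine.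

So ask yourself: how close is O6 to C9 in the transition state? Is H6 nearer O6 or O1? Has C9 let go of N3? The transition state shows lengths of 2.12 Å for O6-C9 and 1.12 Å for H6-O1 and 1.51 Å for C9-N3 and 1.32 Å for O6-H6. For the bonds that break, set beside these C9-N3 at 1.48 Å at the reactant end of the path and O6-H6 at 1.02 Å at the path's reactant end. For the bonds that form, the counterparts are O6-C9 at 1.38 Å at the product end of the path and H6-O1 at 0.98 Å at the product end.

How much bonding do those lengths carry? A word on terms: bond orders are Wiberg's, from GFN2-xTB. Around O6 you find O6-C9 with a bond order of 0.24 at the transition state and O6-H6 with a bond order of 0.28. At N3 and O1 the counterparts are C9-N3 with a bond order of 0.85 and H6-O1 with a bond order of 0.55. And inside the acetate? There you read C2-O1 with a bond order of 1.29.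

Now the energies: barriers count from the path's first minimum, as gas-phase electronic energy; at the start of the path the molecules form a single complex. The source of both energies and geometries is the neural network potential OrbMol v2. The potential approximates ωB97M-V with def2-TZVPD. A small network taught on like steps at the potential's target DFT level corrected the electronic energies. How high is the climb? It comes out as a 4.0 kcal/mol barrier. And the balance of the step? The calculation finds an energy of reaction of -13.4 kcal/mol between the two end minima, where the products lie together as one complex. Only one starting conformer and arrangement of the partners was followed. Electronic energies contain no zero-point energy, and a hydrogen moves in this step. At the end of this path the pyridine has left the carbon; a shallow tetrahedral adduct on the way is not ruled out at the reference level.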